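`C/[C:2](C1OCCO1)=[S+:4]\[O-:7].FC(F)(F)[C:5]#[CH:9]>>C[C@@:2]1(C2OCCO2)[S:4][O:7][CH:9]=[C:5]1C(F)(F)F`

`C/[C:2](c1c(F)c(F)c(F)c(F)c1F)=[S+:4]\[O-:7].FC(F)(F)[C:5]#[CH:9]>>C[C@@:2]1(c2c(F)c(F)c(F)c(F)c2F)[S:4][O:7][CH:9]=[C:5]1C(F)(F)F`

One class holds both reactions shown: taken from left to right as drawn, either one is a 1,3-dipolar cycloaddition of a sulfine (a thiocarbonyl oxide) to an alkyne.

Same in both members: the alkyne on the left-hand side, with its trifluoromethyl group on C5 and its hydrogen on C9, and the sulfine core, where C2 carries a methyl group and is double-bonded to S4, with the formal positive charge on S4 and the formal negative charge on O7, which is bonded to S4. The left-hand side of each reaction is two molecules, a sulfine and the alkyne. The right-hand side is one molecule with a new five-membered ring, running C2, S4, O7, C9, C5. Two bonds form, in both members alike: C2-C5 and O7-C9. C2-S4 drops to a single bond. C5-C9 is triple on the left and double on the right. No connection between two atoms is gone outright, and the right-hand side carries no formal charges.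

The one thing changed is the second substituent on C2. In the 1,3-dioxolan-2-yl member it is a saturated five-membered ring with two oxygens, attached through the ring carbon that lies between them. In the pentafluorophenyl member it is a benzene ring with fluorine on each of its five other carbons. On both sides of each reaction this group sits directly on C2, an atom whose bonds change; on the right-hand side C2 is the ring atom bonded to S4 and C5.

Reaction energies are ranked with their signs, the more negative being the lower, and not ranked at 1.0 kcal/mol or less apart; both reaction energies are defined alike: the difference between the separate, relaxed molecules of the two sides, with the left-hand side subtracted; the four reaction energies are computed at B3LYP-D3(BJ)/def2-SVP for the gas phase; the four numbers rest on the structures optimised at B3LYP-D3(BJ)/def2-SVP, on which the harmonic frequencies are computed at the same level; the conditions behind a free energy are an ideal gas at 1 atm for each molecule, and 298.15 K; where two molecules become one, the free motion of two is traded for vibration in one, and the entropy so lost puts the reaction energy in free energy above the electronic one.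

The 1,3-dioxolan-2-yl member has a reaction energy of -73.1 kcal/mol in electronic energy, the pentafluorophenyl member one of -65.0 kcal/mol; the 1,3-dioxolan-2-yl member's reaction energy is the lower of the two, by 8.1 kcal/mol.

Taken in free energy, the reaction energy is -55.0 kcal/mol in the 1,3-dioxolan-2-yl member's case and -46.8 kcal/mol in the pentafluorophenyl member's, so that the 1,3-dioxolan-2-yl member lies 8.2 kcal/mol lower.

The pentafluorophenyl member's reaction energy less the 1,3-dioxolan-2-yl member's equals the energy of an exchange on paper, in which the pentafluorophenyl member's reaction runs forwards and the 1,3-dioxolan-2-yl member's backwards.

As the kind of energy changes, the 1,3-dioxolan-2-yl member's reaction energy shifts by +18.1 kcal/mol, the pentafluorophenyl member's by +18.2 kcal/mol: the difference goes from +8.1 kcal/mol to +8.2 kcal/mol, a change of 0.1 kcal/mol.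

For this class the count runs over 566 pairs, which draw on 461 reactions: the median shift of a reaction energy is 17.2 kcal/mol in size, the median change of a difference 0.6 kcal/mol; eight in ten differences change by 1.0 kcal/mol or less; for the 435 pairs that can be ranked in electronic energy, the ranking in free energy is the same in 403, reversed in none and too close to call in 32; this pair was itself counted.

In the case of one more pair from this class, take the difference as it stands in electronic energy and use that value in free energy: eight pairs out of ten stay within 1.0 kcal/mol; of the 435 ranked pairs the ranking survives in 403; the 0.6 kcal/mol of a difference compares with 17.2 kcal/mol for a reaction energy on its own: at least double; the 1.0 kcal/mol reflects how the differences scatter, not how accurate the harmonic treatment is.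

This pair: a change of 0.1 kcal/mol in the difference, within the 1.0 kcal/mol that covers eight pairs in ten; the 1,3-dioxolan-2-yl member stays the lower member, in electronic energy and in free energy.

How often such an estimate holds was counted on some computed cases of the class; for further cases it may hold less often.

The def2-SVP basis is too small for the bonds of oxidised sulfur. B3LYP-D3(BJ)/def2-SVP puts the electronic reaction energies too low: on the same geometries ωB97M-V/def2-TZVP gives -60.2 kcal/mol for the 1,3-dioxolan-2-yl member and -53.7 kcal/mol for the pentafluorophenyl member.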